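In `CC(C)(C)[C:5]#[CH:2].C[B:3](C)[Cl:8]>>CC(C)(C)/[C:5](=[CH:2]/[B:3](C)C)[Cl:8]` I need C2-B3 to form, C5-Cl8 to form and B3-Cl8 to break. C2-C5 is a triple bond on the left and a double bond on the right. As drawn, from left to right, this step is a haloboration of an alkyne, boron and the halogen adding to one side over four centres. Partner A is `[CH:2]#[C:5]C(C)(C)C`, which bears C2 and C5, and partner B is `C[B:3](C)[Cl:8]`, which bears B3 and Cl8. I look at the reacting atoms next. C2 carries a hydrogen. C5 carries the tert-butyl group. B3 carries two methyl groups and Cl8. On the right, B3 stands on C2 and Cl8 stands on C5.

I have three questions. Which partner gives electrons? How far has each bond come at the saddle point? How high is the climb?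

I take the electrons now. I compare the two frontier pairings. The gap from the HOMO of partner B to the LUMO of partner A at B3LYP-D3(BJ)/def2-SVP, 9.2 eV, is larger than the gap from the HOMO of partner A to the LUMO of partner B at B3LYP-D3(BJ)/def2-SVP, 6.6 eV. Charges come next, and I fix my yardstick. Bond orders are Wiberg bond orders in the IAO basis and charges are IAO charges, at B3LYP-D3(BJ)/def2-SVP. Across the two partners, partner A has given up 0.35 e of charge at the transition state, and partner B has taken up 0.35 e of charge at the transition state. Which carbon of partner A carries that charge? For C5 I read C5 with a charge of -0.01 e at the reactant end of the path, then C5 with a charge of 0.21 e at the transition state. For C2 I read C2 with a charge of -0.26 e at the reactant end of the path, then C2 with a charge of -0.23 e at the transition state.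

Now the saddle point itself. I begin from B3-Cl8 at 1.80 Å at the reactant end of the path. The optimised structure has 1.70 Å for C2-B3 and 2.55 Å for C5-Cl8 and 2.02 Å for B3-Cl8 at the transition state. Its motion is a real crossing, with a single imaginary frequency of 231i cm-1. How far has each bond come? C2-B3 has covered 66% of the way to its product bond order at the transition state. C5-Cl8 has covered 19% of the way to its product bond order. B3-Cl8 has covered 38% of the way to its product bond order. Which of the two new bonds trails? Along the path C5-Cl8 lags behind C2-B3. Where does the saddle point lie between the two ends? The saddle point is central. Does anything stop on the way across? The path has a single stage.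

I turn to the energy now. Unless the sentence names something else, read every energy as free energy (low modes after Grimme, 1 atm) at ωB97M-V/def2-TZVP on geometries from B3LYP-D3(BJ)/def2-SVP in the gas phase and every barrier as measured from the complex of the two partners. How high is the climb? The calculation gives a 19.7 kcal/mol barrier in free energy (low modes after Grimme, 1 atm) above the complex of the two partners at ωB97M-V/def2-TZVP//B3LYP-D3(BJ)/def2-SVP in the gas phase. And where does the step end? It ends with a -3.9 kcal/mol reaction energy in free energy (low modes after Grimme, 1 atm) between the minima at the two ends of the path at ωB97M-V/def2-TZVP//B3LYP-D3(BJ)/def2-SVP in the gas phase.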